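Start with the groups, straight from the drawing. In `COC(=O)[C:7]#[N+:2][N-:1]C`, C7 carries an ester group and is triple-bonded to N2, and N2 is bonded to N1, which carries a methyl group. In `COC(=O)C[C:3]#[C:9]C`, C3 carries a methylene that leads on to a second ester group, and C9 carries a methyl group. Joining C7 to C9 and N1 to C3 closes a ring of five atoms and gives `COC(=O)C[c:3]1[n:1](C)[n:2][c:7](C(=O)OC)[c:9]1C`.

The step drawn here, read from left to right, is a 1,3-dipolar cycloaddition of a nitrile imine to an alkyne.

How hard should this be? The forecaster reasoned that the ester group on C7 should stabilise the starting dipole. It reasoned that an internal, unactivated alkyne should push the barrier up as well. For the energy of the whole step, the forecaster expected a strongly negative value: pi bonds should be traded for sigma bonds, and an aromatic ring should form. It thought that electronic energies without thermal corrections should overstate the release.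

Now the calculation. Unless something else is named, barriers are counted from the separated molecules and given in electronic energy, in the gas phase, at ωB97M-V/def2-TZVP//B3LYP-D3(BJ)/def2-SVP. The blind forecast of 14.0 kcal/mol for the barrier in electronic energy above the separated molecules at ωB97M-V/def2-TZVP//B3LYP-D3(BJ)/def2-SVP in the gas phase turned out 6.6 kcal/mol too high. The saddle point lies at a 7.4 kcal/mol barrier in electronic energy above the separated molecules at ωB97M-V/def2-TZVP//B3LYP-D3(BJ)/def2-SVP in the gas phase.

Same saddle point, other kinds of energy. The calculation next has an 8.8 kcal/mol barrier in electronic energy with zero-point energy above the separated molecules at ωB97M-V/def2-TZVP//B3LYP-D3(BJ)/def2-SVP in the gas phase. The enthalpy of activation is the difference in enthalpy between the saddle point and the separated molecules: electronic energy plus zero-point energy, thermal terms and the pressure-volume term. Here that quantity comes to an 8.1 kcal/mol barrier in enthalpy above the separated molecules at ωB97M-V/def2-TZVP//B3LYP-D3(BJ)/def2-SVP in the gas phase. The free-energy entries open with a 23.7 kcal/mol barrier in free energy (harmonic, 1 atm) above the separated molecules at ωB97M-V/def2-TZVP//B3LYP-D3(BJ)/def2-SVP in the gas phase. Treating the low modes differently gives a 23.5 kcal/mol barrier in free energy (low modes after Grimme, 1 atm) above the separated molecules at ωB97M-V/def2-TZVP//B3LYP-D3(BJ)/def2-SVP in the gas phase. Changing the standard state gives a 21.8 kcal/mol barrier in free energy (harmonic, 1 M) above the separated molecules at ωB97M-V/def2-TZVP//B3LYP-D3(BJ)/def2-SVP in the gas phase. With both treatments in place, the entry is a 21.6 kcal/mol barrier in free energy (low modes after Grimme, 1 M) above the separated molecules at ωB97M-V/def2-TZVP//B3LYP-D3(BJ)/def2-SVP in the gas phase.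

Next, the level of theory. Keeping the structures of the saddle point and of the minima on both sides as B3LYP-D3(BJ)/def2-SVP gave them, the barrier in electronic energy above the separated molecules in the gas phase is 2.4 kcal/mol at B3LYP-D3(BJ)/def2-SVP, 10.6 kcal/mol at B3LYP/6-31G(d), 7.3 kcal/mol at M06-2X/6-311+G(d,p), 2.9 kcal/mol at PBE0-D3(BJ)/def2-SVP and 7.4 kcal/mol at ωB97M-V/def2-TZVP. Taking the levels in turn, with B3LYP-D3(BJ)/def2-SVP as the reference, B3LYP/6-31G(d)//B3LYP-D3(BJ)/def2-SVP gives a barrier, counted from the separated molecules, that is 8.2 kcal/mol higher, in electronic energy in the gas phase. Next, with B3LYP-D3(BJ)/def2-SVP as the reference, M06-2X/6-311+G(d,p)//B3LYP-D3(BJ)/def2-SVP gives a barrier, counted from the separated molecules, that is 4.9 kcal/mol higher, in electronic energy in the gas phase. Finally, with B3LYP-D3(BJ)/def2-SVP as the reference, PBE0-D3(BJ)/def2-SVP//B3LYP-D3(BJ)/def2-SVP moves the barrier, counted from the separated molecules, by no more than 0.5 kcal/mol, in electronic energy in the gas phase: the two values count as about the same.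

Where does the step lead? The path ends with a -109.3 kcal/mol reaction energy in electronic energy between the minima at the two ends of the path at ωB97M-V/def2-TZVP//B3LYP-D3(BJ)/def2-SVP in the gas phase. The geometry's own level has a -104.5 kcal/mol reaction energy in electronic energy between the minima at the two ends of the path at B3LYP-D3(BJ)/def2-SVP in the gas phase. The calculation also has a -116.1 kcal/mol reaction energy in electronic energy between the separate, relaxed molecules of the two sides at ωB97M-V/def2-TZVP//B3LYP-D3(BJ)/def2-SVP in the gas phase. The blind forecast of -74.0 kcal/mol for the reaction energy in electronic energy between the separate, relaxed molecules of the two sides at ωB97M-V/def2-TZVP//B3LYP-D3(BJ)/def2-SVP in the gas phase turned out 42.1 kcal/mol too high.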